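`COC(OC)[C@:2](C)([C:3](=[O:4])[O-:7])[N+:9]([O-])=[O:1]`

Start with what hangs on the reacting carbon. C2 carries four groups: a methyl group, a dimethoxymethyl group, a nitro group attached through N9, and a carboxylate whose carbon is C3. There is no hydrogen on C2. O7 bears the formal negative charge of the carboxylate, and O1 is drawn double-bonded to N9, which bears a formal positive charge. The two methoxy groups sit one carbon away from C2, and the drawing leaves them untouched.

The step as drawn runs `COC(OC)[C@:2](C)([C:3](=[O:4])[O-:7])[N+:9]([O-])=[O:1]>>COC(OC)/[C:2](C)=[N+:9](/[O-])[O-:1].[C:3](=[O:4])=[O:7]`.

As drawn, from left to right, this step is a loss of carbon dioxide from a nitroacetate anion.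

One bond breaks, C3-C2, and no bond forms. C3 leaves with O4 and O7 as carbon dioxide, and O7-C3 rises to a double bond. C2-N9 rises to a double bond and N9-O1 drops to a single bond, which leaves two singly bonded oxygens on N9.

From the structures one would expect the electron pair of the breaking bond to stay on C2. The forecaster reasoned that the nitro group should take up that pair. The forecaster thought that C2 should flatten as the pair spreads onto the two oxygens on N9. The forecaster judged this a far better sink than a simple carbonyl, and it reasoned that the barrier should be eased for a step that only breaks a bond. The forecaster expected the products to lie below the reactant, since a spread-out anion and a very stable linear molecule should come out of the step.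

How high is the climb? For the count that comes next, the level is ωB97M-V/def2-TZVP//B3LYP-D3(BJ)/ma-def2-SVP (with p functions on hydrogen) in a conductor-like polarizable continuum model of water, the energies are given in electronic energy and a barrier is counted from the reactant at its lowest located minimum, unless something else is named; the geometries were optimised in that medium too.

The climb to the saddle point comes to a barrier of 16.5 kcal/mol in electronic energy above the reactant at its lowest located minimum at ωB97M-V/def2-TZVP//B3LYP-D3(BJ)/ma-def2-SVP (with p functions on hydrogen) in a conductor-like polarizable continuum model of water.

On the height of that climb, the blind forecast of 22.0 kcal/mol for the barrier in electronic energy above the reactant at its lowest located minimum at ωB97M-V/def2-TZVP//B3LYP-D3(BJ)/ma-def2-SVP (with p functions on hydrogen) in a conductor-like polarizable continuum model of water came out 5.5 kcal/mol too high.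

The minimum at the reactant end of the path is a starting point of its own. Counted from there, the same saddle point has a barrier of 16.1 kcal/mol in electronic energy above the minimum at the reactant end of the path at ωB97M-V/def2-TZVP//B3LYP-D3(BJ)/ma-def2-SVP (with p functions on hydrogen) in a conductor-like polarizable continuum model of water.

The choice of method is the next thing to vary. Keeping the structures of the saddle point and of the minima on both sides as B3LYP-D3(BJ)/ma-def2-SVP (with p functions on hydrogen) gave them, the barrier in electronic energy above the reactant at its lowest located minimum in a conductor-like polarizable continuum model of water is 11.9 kcal/mol at B3LYP-D3(BJ)/ma-def2-SVP (with p functions on hydrogen), 14.8 kcal/mol at M06-2X/def2-TZVP, 13.4 kcal/mol at PBE0-D3(BJ)/def2-TZVP and 16.5 kcal/mol at ωB97M-V/def2-TZVP.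

Where does the step lead? The path ends with a reaction energy of 7.9 kcal/mol in electronic energy between the minima at the two ends of the path at ωB97M-V/def2-TZVP//B3LYP-D3(BJ)/ma-def2-SVP (with p functions on hydrogen) in a conductor-like polarizable continuum model of water. The same path also shows a reaction energy of 5.3 kcal/mol in electronic energy between the minima at the two ends of the path at B3LYP-D3(BJ)/ma-def2-SVP (with p functions on hydrogen) in a conductor-like polarizable continuum model of water. The separated molecules show a reaction energy of 12.6 kcal/mol in electronic energy between the separate, relaxed molecules of the two sides at ωB97M-V/def2-TZVP//B3LYP-D3(BJ)/ma-def2-SVP (with p functions on hydrogen) in a conductor-like polarizable continuum model of water. The blind forecast of -7.0 kcal/mol for the reaction energy in electronic energy between the separate, relaxed molecules of the two sides at ωB97M-V/def2-TZVP//B3LYP-D3(BJ)/ma-def2-SVP (with p functions on hydrogen) in a conductor-like polarizable continuum model of water came out 19.6 kcal/mol too low.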